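Two bonds have to be made in `O=[N+]([O-])/[CH:9]=[CH:7]/[CH:5]=[CH2:1].CCC(=O)/[CH:2]=[CH:3]/C>>CCC(=O)[C@@H:2]1[C@H:9]([N+](=O)[O-])[CH:7]=[CH:5][CH2:1][C@H:3]1C`: C1-C3 and C9-C2. No bond has to break entirely; C5-C7 rises to a double bond, while C1-C5, C7-C9 and C3-C2 each drop to a single bond. The new ring holds six atoms: C1, C5, C7, C9, C2 and C3.

The step drawn here, read from left to right, is a Diels-Alder reaction.

Partner A is `[CH2:1]=[CH:5]/[CH:7]=[CH:9]/[N+](=O)[O-]`, which bears C1, C5, C7 and C9, and partner B is `C/[CH:3]=[CH:2]/C(=O)CC`, which bears C2 and C3. The nitro group stands on C9, and C1 is a methylene end. The propanoyl group stands on C2, and a methyl group stands on C3. Each new bond joins an end of partner A to one carbon of partner B. Three questions are open. What do the two new bonds look like at the transition state? Which partner gives electrons? What does it cost to bend each partner into shape?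

In the computed transition state, the reacting atoms form a ring of six atoms; the arrangement is endo, with the propanoyl group as reference, and that group's carbonyl is s-cis to the reacting C3-C2 double bond. The optimised structure has 2.07 Å for C1-C3 and 2.44 Å for C9-C2 at the transition state. The same two bonds reach a C1-C3 distance of 1.55 Å at the product end of the path and a C9-C2 distance of 1.56 Å.

For the electronic picture, by bond order is meant the Wiberg bond order in the IAO basis, by charge the IAO charge, at B3LYP-D3(BJ)/def2-SVP. Which of the two new bonds has come further? At the transition state, C9-C2 is less advanced than C1-C3. Measured by electron sharing, the bond order of C1-C3 at the transition state, 0.46, is larger than that of C9-C2, 0.24. In terms of progress, C1-C3 has covered 46% of the way to its product bond order at the transition state, and C9-C2 has covered 26% of the way to its product bond order. Where does this structure lie between the two ends of the reaction? Across both bonds, the two forming bonds have made 36% of their change in bond order on average, and in the calculation the transition state is early. Along the whole route, the path has a single stage. The saddle point has a single imaginary frequency of 428i cm-1, and C1-C3 makes up 73% of the stretching of the two forming bonds in the imaginary mode.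

Which partner gives electrons? The frontier orbitals offer one measure: the gap from the HOMO of partner B to the LUMO of partner A at B3LYP-D3(BJ)/def2-SVP, 3.8 eV, is smaller than the gap from the HOMO of partner A to the LUMO of partner B at B3LYP-D3(BJ)/def2-SVP, 6.2 eV. The computed charges of the two molecules are a net charge of -0.02 e on partner A at the transition state and a net charge of 0.02 e on partner B at the transition state.

The energies come next. Here, unless something else is named, barriers are counted from the separated molecules and given in electronic energy, in the gas phase, at ωB97M-V/def2-TZVP//B3LYP-D3(BJ)/def2-SVP. The calculation gives a 15.7 kcal/mol barrier in electronic energy above the separated molecules at ωB97M-V/def2-TZVP//B3LYP-D3(BJ)/def2-SVP in the gas phase.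

What does bending the molecules cost? In the computed breakdown, the electronic distortion energy of partner A at B3LYP-D3(BJ)/def2-SVP in the gas phase, 21.1 kcal/mol, is larger than that of partner B, 12.7 kcal/mol. On the same footing, the 21.1 kcal/mol of electronic energy to distort partner A, the 12.7 kcal/mol of electronic energy to distort partner B and the electronic interaction energy of -25.7 kcal/mol between them add up to the barrier of 8.1 kcal/mol in electronic energy above the separated molecules at B3LYP-D3(BJ)/def2-SVP in the gas phase.

Where does the step end? The product side lies at a reaction energy that comes to -43.7 kcal/mol in electronic energy between the separate, relaxed molecules of the two sides at ωB97M-V/def2-TZVP//B3LYP-D3(BJ)/def2-SVP in the gas phase.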